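Which bonds between the labelled atoms have to be made, and which broken, in `C[C:1](=[O:9])[CH-:7][N+:5]#[C:8]c1ccccn1>>C[c:1]1[o:9][c:8](-c2ccccn2)[n:5][cH:7]1`?

The step drawn here, read from left to right, is a ring closure of a C-acyl nitrile ylide to an oxazole.

C8-O9 is the one new bond on the product side. It joins the carbonyl oxygen O9 to C8, the carbon at the end of the chain. No bond between labelled atoms is gone: the step opens no ring and sheds no atom.

What is the molecule on the left? It is an open chain with two formal charges of opposite sign, negative on C7 and positive on N5, and it is neutral overall. C7 bears one hydrogen. C1 is a ketone carbon with a methyl group, and O9 is its carbonyl oxygen. N5 is joined to C8 by a triple bond. C8 carries a pyridine ring, attached through the ring carbon next to the pyridine nitrogen.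

What is the molecule on the right? It is an oxazole with no formal charges. Its new ring has five atoms, one oxygen, one nitrogen and three carbons.

What becomes of the other bonds, with the oxazole ring written in alternating single and double bonds? C1-O9 drops to a single bond. C7-C1 rises to a double bond. C8-N5, a triple bond on the left, is a double bond on the right.

The level is B3LYP-D3(BJ)/def2-SVP in the gas phase, for geometries and harmonic frequencies too; for both reaction energies the reactant side's energy is taken off the product side's: a difference between the reactant and the product, each at its lowest located minimum; in this class one molecule becomes another. The electronic reaction energy of this step, -40.8 kcal/mol, becomes -38.2 kcal/mol with zero-point energy: the correction amounts to +2.6 kcal/mol. With the count of molecules unchanged no vibration is won from free motion or lost to it; each vibration holds zero-point energy even at absolute zero, and the correction comes from how stiff the vibrations are on either side. Across all classes, over 17,607 computed steps in which one molecule becomes another (none larger than 26 non-hydrogen atoms), the median of the corrections is 0.0 kcal/mol and four in five fall between -0.9 kcal/mol and +1.9 kcal/mol; so the rule by the count of molecules reads, for a step of no known class: its electronic reaction energy unchanged, with 1.9 kcal/mol as the margin. For the 54 steps counted in this class alone the correction has a median of +2.2 kcal/mol and spans +1.8 kcal/mol to +2.5 kcal/mol in four cases of five; this step's own correction lies over that range. To estimate the reaction energy with zero-point energy of a further step of this class, add 2.2 kcal/mol to its electronic reaction energy and allow a margin of 0.4 kcal/mol (how far that range reaches from its median: at least four in five of the counted steps stay within that margin); it is the correction's spread that the margin measures: how accurate the reaction energy is at this level is another matter. Here the rule by the count of molecules leaves -40.8 kcal/mol as it stands, and the calculation gives -38.2 kcal/mol: a gap of 2.6 kcal/mol, outside that rule's margin of 1.9 kcal/mol. The class's rule, worked likewise: -40.8 kcal/mol plus 2.2 kcal/mol gives -38.6 kcal/mol, and that lies 0.4 kcal/mol from the computed -38.2 kcal/mol, inside the class's margin of 0.4 kcal/mol; of the two the class's rule lands nearer; since the class's margin is the longer side of the class's range, a step beyond the end nearer the median can still lie inside that margin. With the geometries unchanged, a better level, ωB97M-V/def2-TZVP, gives this step an electronic reaction energy of -49.1 kcal/mol.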